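`C[C:9]#[N+:2][CH2-:1].C1CC[C:5](=[O:8])C1`

Which of the bonds C9-C5, C1-O8 and C5-O8 have to be made, and which broken, in the step `C[C:9]#[N+:2][CH2-:1].C1CC[C:5](=[O:8])C1>>C[C:9]1=[N:2][CH2:1][O:8][C:5]12CCCC2`? The step drawn here, read from left to right, is a 1,3-dipolar cycloaddition of a nitrile ylide to a carbonyl group. On the left stands the nitrile ylide `[CH2-:1][N+:2]#[C:9]C`: C9 carries a methyl group and is triply bonded to N2, which bears the formal positive charge, and N2 is singly bonded to C1, a methylene end with the formal negative charge. Its partner `[O:8]=[C:5]1CCCC1` is cyclopentanone, in which C5 is the carbonyl carbon of a five-membered carbon ring, double-bonded to O8 and flanked by two ring methylene groups. On the right stands one neutral molecule, `C[C:9]1=[N:2][CH2:1][O:8][C:5]12CCCC2`. Two bonds form: C9-C5 joins the methyl-bearing carbon of the ylide to the carbonyl carbon, and C1-O8 joins the methylene end to the carbonyl oxygen. No pair of atoms bonded on the left is separated on the right. C5-O8 drops to a single bond, and the link between C9 and N2, triple on the left, is double on the right. C9, N2, C1, O8 and C5 make up a new five-membered ring, and C5 is shared between this ring and the carbon ring.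

Electronic energies in the gas phase are used throughout; by reaction energy is meant the difference between the separate, relaxed molecules of the two sides; only the level of the energy changes: the geometries are those of B3LYP-D3(BJ)/def2-SVP. For this step the calculation gives a reaction energy of -52.0 kcal/mol at B3LYP-D3(BJ)/def2-SVP and of -58.4 kcal/mol at ωB97M-V/def2-TZVP: the reaction energy shifts by -6.4 kcal/mol. Within the class, over 51 counted steps, the same change of level shifts the reaction energy by -6.0 kcal/mol in the median, by -6.5 kcal/mol to -5.2 kcal/mol in eight of ten; this step, one of those counted, lies inside that span. As to a further step of the class, its reaction energy at B3LYP-D3(BJ)/def2-SVP less 6.0 kcal/mol stands for the one at ωB97M-V/def2-TZVP, allowing 0.8 kcal/mol, that span's farthest reach from its median; the margin tells how well the one level can stand in for the other in this class, not how accurate either is. This step by the rule: -52.0 kcal/mol less 6.0 kcal/mol comes to -58.0 kcal/mol, where ωB97M-V/def2-TZVP gives -58.4 kcal/mol; 0.4 kcal/mol apart, inside the margin.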